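Two bonds have to be made in `C/[C:8](C1CC1)=[S+:3]\[O-:2].C[C:6]#[C:9]Br>>C[C@:8]1(C2CC2)[S:3][O:2][C:6](C)=[C:9]1Br`: C8-C9 and O2-C6. No bond is broken outright in the drawing: C8-S3 drops to a single bond, and C9-C6 drops to a double bond. As drawn, from left to right, this step is a 1,3-dipolar cycloaddition of a sulfine (a thiocarbonyl oxide) to an alkyne. C8 carries a methyl group and a cyclopropyl ring, S3 a formal positive charge and O2 a formal negative one; in the alkyne, C9 bears the bromine and C6 a methyl group. The ring of the product runs through C8, S3, O2, C6 and C9. At the saddle point, the reacting atoms form a ring of five atoms.

That saddle point and the minima on both sides were optimised at B3LYP-D3(BJ)/def2-SVP, in gas phase; every other level below is a single point on those geometries. How high is the barrier at the geometry's own level, and what is the reaction energy? What do the same geometries give at the other levels, and how far does each barrier lie from the first one? For the energies, the level is B3LYP-D3(BJ)/def2-SVP in the gas phase and the energies are given in electronic energy, unless something else is named; a barrier is counted from the separated molecules.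

For the step as drawn, the calculation finds a barrier in electronic energy above the separated molecules at B3LYP-D3(BJ)/def2-SVP in the gas phase that comes to 12.4 kcal/mol. Closing the ring carries a -65.7 kcal/mol reaction energy in electronic energy between the separate, relaxed molecules of the two sides at B3LYP-D3(BJ)/def2-SVP in the gas phase. What does the dispersion term contribute to the barrier? At B3LYP-D3(BJ)/def2-SVP, in electronic energy, the D3(BJ) dispersion term lowers the barrier, counted from the separated molecules, by 10.8 kcal/mol.

The first single point brings a barrier in electronic energy above the separated molecules at B3LYP/def2-SVP//B3LYP-D3(BJ)/def2-SVP in the gas phase that comes to 23.2 kcal/mol. Beside that barrier stands a -55.5 kcal/mol reaction energy in electronic energy between the separate, relaxed molecules of the two sides at B3LYP/def2-SVP//B3LYP-D3(BJ)/def2-SVP in the gas phase.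

What does a change of basis set do to these numbers? The next single point supplies a barrier in electronic energy above the separated molecules at B3LYP/6-31G(d)//B3LYP-D3(BJ)/def2-SVP in the gas phase that comes to 22.3 kcal/mol. For the reaction as a whole there is a -54.5 kcal/mol reaction energy in electronic energy between the separate, relaxed molecules of the two sides at B3LYP/6-31G(d)//B3LYP-D3(BJ)/def2-SVP in the gas phase. Going from B3LYP-D3(BJ)/def2-SVP to B3LYP/6-31G(d)//B3LYP-D3(BJ)/def2-SVP, in electronic energy in the gas phase, raises the barrier, counted from the separated molecules, by 9.9 kcal/mol.

Another functional, on the basis set of the geometry, yields a barrier in electronic energy above the separated molecules at ωB97X-D/def2-SVP//B3LYP-D3(BJ)/def2-SVP in the gas phase that comes to 18.6 kcal/mol. Its figure for the reaction is a -69.3 kcal/mol reaction energy in electronic energy between the separate, relaxed molecules of the two sides at ωB97X-D/def2-SVP//B3LYP-D3(BJ)/def2-SVP in the gas phase. Going from B3LYP-D3(BJ)/def2-SVP to ωB97X-D/def2-SVP//B3LYP-D3(BJ)/def2-SVP, in electronic energy in the gas phase, raises the barrier, counted from the separated molecules, by 6.2 kcal/mol.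

The final level keeps that functional and replaces the basis set, giving a barrier in electronic energy above the separated molecules at ωB97X-D/def2-TZVP//B3LYP-D3(BJ)/def2-SVP in the gas phase that comes to 26.1 kcal/mol. With it comes a -51.4 kcal/mol reaction energy in electronic energy between the separate, relaxed molecules of the two sides at ωB97X-D/def2-TZVP//B3LYP-D3(BJ)/def2-SVP in the gas phase. Going from B3LYP-D3(BJ)/def2-SVP to ωB97X-D/def2-TZVP//B3LYP-D3(BJ)/def2-SVP, in electronic energy in the gas phase, raises the barrier, counted from the separated molecules, by 13.7 kcal/mol.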